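The forecaster could see the drawn structures and the bonds that change; it could see no number of the calculation. What exactly is on the page? The drawing joins two molecules into one ring: `CC(C)/[CH:4]=[S+:5]/[O-:7].C/[CH:2]=[CH:9]/c1ccoc1>>CC(C)[C@H:4]1[S:5][O:7][C@@H:9](c2ccoc2)[C@@H:2]1C`. The step drawn here, read from left to right, is a 1,3-dipolar cycloaddition of a sulfine (a thiocarbonyl oxide) to an alkene. Partner A is `CC(C)/[CH:4]=[S+:5]/[O-:7]`, which bears C4, S5 and O7, and partner B is `C/[CH:2]=[CH:9]/c1ccoc1`, which bears C2 and C9.

Some things need no calculation at all. C4 carries the isopropyl group and is double-bonded to S5, which carries the formal positive charge and is joined to O7, which carries the formal negative charge. C2 carries a methyl group, and C9 carries the furan ring. Two bonds form, C4-C2 and O7-C9, and they close a ring of five atoms: C4, S5, O7, C9 and C2. The double bonds C4-S5 and C2-C9 each drop to a single bond.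

Everything beyond this is inference. The forecaster reasoned that C4 would be the electrophilic end of partner A. It expected electrons to flow from the alkene toward C4. The furan ring should support positive character at C9. The forecaster concluded that C4-C2 should be clearly shorter than O7-C9 at the saddle point. It reasoned that the oxygen would need no close approach to C9 there. The forecaster judged that the transition state would be central, with both pi systems only partly disrupted. It expected conjugation with the furan ring to narrow the orbital gap of the alkene. That narrowing should give a barrier below that of a simple alkene.

The lengths of the two forming bonds, the position of the transition state and the height of the barrier all need numbers. Is there a true saddle point to talk about? The optimised structure has a single imaginary frequency of 312i cm-1.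

How close have the carbons come? The geometry has C4-C2 measuring 2.09 Å at the transition state. The forecast of 2.20 Å for C4-C2 was 0.11 Å too long, which counts as a hit. And the oxygen end? Here the structure has O7-C9 measuring 2.62 Å. The forecast of 2.60 Å for O7-C9 was 0.02 Å too short, which counts as a hit. A yardstick is still needed for these distances, and the finished ring supplies one, with C4-C2 measuring 1.55 Å at the product end of the path and O7-C9 measuring 1.44 Å.

Bond orders come next, and here the charges are IAO charges and the bond orders are of Wiberg's kind, in the IAO basis, at B3LYP-D3(BJ)/def2-SVP. Among the bonds of the two partners the structure has C4-S5 with a bond order of 1.24 at the transition state, C2-C9 with a bond order of 1.42 and S5-O7 with a bond order of 1.18. What of the forming bonds? C4-C2 stands at 47% of its change in bond order, and O7-C9 stands at 16% of its change in bond order. The two forming bonds have made 32% of their change in bond order on average. The blind forecast that the transition state would be central does not hold: this is an early transition state.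

Is there a resting point somewhere on the way to the ring? The path runs in two stages through a single transition state, with no minimum between them. As to the sequence, along the path O7-C9 lags behind C4-C2. In the motion across the saddle, C4-C2 makes up 89% of the stretching of the two forming bonds in the imaginary mode, and O7-C9 makes up 11% of the stretching of the two forming bonds in the imaginary mode.

Does charge pass between the molecules on the way up? Partner B has given up 0.12 e of charge at the transition state, and partner A has taken up 0.12 e of charge at the transition state.

That leaves the energies, and a convention has to be fixed for them: barriers are counted from the separated molecules; unless something else is named they are given in electronic energy, in the gas phase, at ωB97M-V/def2-TZVP//B3LYP-D3(BJ)/def2-SVP. What does the whole step deliver? The calculation arrives at a -33.5 kcal/mol reaction energy in electronic energy between the separate, relaxed molecules of the two sides at ωB97M-V/def2-TZVP//B3LYP-D3(BJ)/def2-SVP in the gas phase.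

What does reaching the saddle cost, and who pays? Split into deformation of each partner and attraction between them, the 14.7 kcal/mol of electronic energy to distort partner A, the 12.6 kcal/mol of electronic energy to distort partner B and the electronic interaction energy of -23.1 kcal/mol between them add up to the barrier of 4.2 kcal/mol in electronic energy above the separated molecules at B3LYP-D3(BJ)/def2-SVP in the gas phase.

Which height does the step have to clear under the convention fixed above? The computed value is a barrier of 15.2 kcal/mol in electronic energy above the separated molecules at ωB97M-V/def2-TZVP//B3LYP-D3(BJ)/def2-SVP in the gas phase. The blind forecast of 19.0 kcal/mol for the barrier in electronic energy above the separated molecules at ωB97M-V/def2-TZVP//B3LYP-D3(BJ)/def2-SVP in the gas phase was 3.8 kcal/mol too high.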